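`C[C@@H:7]([CH3:9])[Se@@:5](c1ccc([N+](=O)[O-])cc1)=[O:8]`

The new bond to make is H9-O8, and the two bonds to break are H9-C9 and C7-Se5: `C[C@@H:7]([CH3:9])[Se@@:5](c1ccc([N+](=O)[O-])cc1)=[O:8]>>C[CH:7]=[CH2:9].O=[N+]([O-])c1ccc([Se:5][OH:8])cc1`. The step drawn here, read from left to right, is a selenoxide syn elimination. The left side is one molecule, `CC(C)[Se@](=O)c1ccc([N+](=O)[O-])cc1`: an isopropyl group and a para-nitrophenyl ring, both on a selenium that carries a doubly bonded oxygen, O8. Se5 is drawn as a stereocentre here. In the isopropyl group, C7 is the branching carbon, the one tied to Se5, and it also carries one hydrogen and the second methyl group. C9 is the methyl carbon that holds H9, along with two further hydrogens. The right side is two separate molecules, propene, `[CH2:9]=[CH:7]C`, and a selenenic acid, `O=[N+]([O-])c1ccc([Se:5][OH:8])cc1`. In propene, C9-C7 rises to a double bond. C9 has become the methylene end, with two hydrogens in place of three, and C7 has become an alkene carbon bearing the methyl group. In the acid, O8 is bonded to the former H9, and the selenium-oxygen link is drawn single, where the left side has it double. Se5 carries no stereo mark on this side. Both sides are neutral overall as drawn, with the formal charges of the nitro group the only charges on either side.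

Throughout this class one molecule becomes two; the geometries, the harmonic frequencies and the energies all come from one level, B3LYP-D3(BJ)/def2-SVP in the gas phase; the two reaction energies told here are taken between the separate, relaxed molecules of the two sides, as the product side's energy less the reactant side's; each species counts as an ideal gas at 1 atm, 298.15 K. This step's reaction energy is 3.0 kcal/mol in electronic energy and -11.5 kcal/mol in free energy: a correction of -14.5 kcal/mol. -12.8 kcal/mol is the entropy term by itself: splitting one molecule into two trades vibration for translation and rotation; the rest of the correction, -1.7 kcal/mol, is zero-point energy and thermal enthalpy. Over 8,144 computed steps of every class in which one molecule becomes two (up to 24 non-hydrogen atoms), -15.1 kcal/mol is the median correction, and from -17.1 kcal/mol to -13.3 kcal/mol lie four in five; a step of an unknown class can go by this: take 15.1 kcal/mol off its electronic reaction energy, give or take 2.0 kcal/mol. The margin is too narrow for some kinds of splitting, though, which take off about 18 kcal/mol. Among 106 counted steps of this class the median correction is -15.1 kcal/mol; -16.4 kcal/mol to -14.1 kcal/mol holds four in five; the step told here stands inside that range. The finer rule puts the reaction energy in free energy of a further step of the class at its electronic reaction energy less 15.1 kcal/mol, margin 1.3 kcal/mol (how far that range reaches from its median); the margins told here describe the correction's spread, not the reaction energy's accuracy. The coarser rule, worked on this step, gives -12.1 kcal/mol where the calculation has -11.5 kcal/mol: 0.6 kcal/mol apart, inside the coarser rule's margin of 2.0 kcal/mol. By the class's rule the estimate is 3.0 kcal/mol less 15.1 kcal/mol, or -12.1 kcal/mol: a gap of 0.6 kcal/mol to the computed -11.5 kcal/mol, inside that rule's margin of 1.3 kcal/mol; on this step neither rule is the closer.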